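`C[C:3](C#N)=[N+:7]=[N-:9].c1coc([C:2]#[N:1])n1`

How much does the barrier of this ring closure depend on the group on C2?

I start from the drawing: `C[C:3](C#N)=[N+:7]=[N-:9].c1coc([C:2]#[N:1])n1>>C[C@:3]1(C#N)[N:7]=[N:9][N:1]=[C:2]1c1ncco1`. The diazo compound `C[C:3](C#N)=[N+:7]=[N-:9]` brings C3, N7 and N9. C3 carries a methyl group and a cyano group. The nitrile `c1coc([C:2]#[N:1])n1` brings C2 and N1, with the oxazol-2-yl group on C2. The second nitrile, `COC[C:2]#[N:1]`, has the methoxymethyl group on that same carbon. That is the one change. The diazo compound stays as it is.

Now I place the change. Two bonds form: C3-C2 and N9-N1. C3, N7, N9, N1 and C2 close into a five-membered ring. C3-N7 drops to a single bond, and C2-N1 drops from a triple to a double bond. The varied group sits directly on C2, an atom that gains a bond. N1, the other nitrile atom, is next to C2 and gains a bond to N9.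

That leaves me with open questions. What does the swap do to the barrier? Does the new bond at C2 reach a different stage at the transition state? Does the new bond at N1? Where does each step end?

The barrier comes first, and I fix my terms. Unless something else is named, an energy here is an electronic energy at ωB97M-V/def2-TZVP on geometries from B3LYP-D3(BJ)/def2-SVP in the gas phase and a barrier is counted from the separated molecules. I make the swap on C2, and going from the oxazol-2-yl member to the methoxymethyl member raises the barrier in electronic energy above the separated molecules at ωB97M-V/def2-TZVP//B3LYP-D3(BJ)/def2-SVP in the gas phase by 5.0 kcal/mol, from 17.0 kcal/mol to 22.0 kcal/mol.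

Next I look inside each transition state. Bond orders are Wiberg bond orders in the IAO basis, at B3LYP-D3(BJ)/def2-SVP. I begin with C3-C2, the bond on the carbon that holds the group. Then I take N9-N1, at the other end of the nitrile. Then I check the mean of the two and how evenly they change. The two members are about the same in the mean share of their change in bond order that the two forming bonds have made, the share of its change in bond order that C3-C2 has made, the share of its change in bond order that N9-N1 has made and the synchronicity, all at the transition state.

Where do the two transition states stand on their paths? The transition state is early in both members.

Now I go to the end of the path. The ring is closed, and the products are `C[C@]1(C#N)N=NN=C1c1ncco1` and `COCC1=NN=N[C@@]1(C)C#N`. I compare these two ends with their starting molecules. The reaction energy in electronic energy between the separate, relaxed molecules of the two sides at ωB97M-V/def2-TZVP//B3LYP-D3(BJ)/def2-SVP in the gas phase for the methoxymethyl member, -11.3 kcal/mol, is higher than that for the oxazol-2-yl member, -15.4 kcal/mol.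

One last look at the two barriers, now on the level of the geometries. The barrier in electronic energy above the separated molecules at B3LYP-D3(BJ)/def2-SVP in the gas phase for the methoxymethyl member, 18.7 kcal/mol, is higher than that for the oxazol-2-yl member, 14.4 kcal/mol.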